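The step to be described is `[RhH:1]<-1(<-[C-]#[O+])(<-[C-]#[O+])(<-[CH:3](C[C@@H](c2cccn2C)Nc2ccc(cc2)Cl)=[CH2:2]1)<-[P](C)(C)C>>[Rh:1]([C@H:3](C[C@H](Nc1ccc(cc1)Cl)c1cccn1C)[CH3:2])(<-[C-]#[O+])(<-[C-]#[O+])<-[P](C)(C)C`. Begin at the chlorine, which sits on a benzene ring; across that ring an amine nitrogen bears a hydrogen and joins a stereocentre. This stereocentre also carries a pyrrole ring, with a methyl group on the ring nitrogen. A methylene group then leads to C3, which is double-bonded to the terminal carbon C2, and this alkene lies side-on on Rh1, the metal that also carries the hydride H1. Both geometries and energies were produced by a neural network potential, OrbMol v2. At the start Rh1 holds trimethylphosphine and two carbon monoxide ligands. What happens here is a hydride shift from rhodium to the end carbon of a bound alkene. In the drawing C2-H1 forms while Rh1-H1 and Rh1-C2 break. This is a single step of the cycle, from a complex treated as already formed.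

The drawing leaves two matters open. How does the alkene lie against the hydride at the start? The alkene starts turned across the bond from Rh1 to H1 and must line up on the way. How many arrangements of the groups around Rh1 were treated? One arrangement of the ligands was computed.

Follow H1 along the path. In the first minimum Rh1-H1 is 1.56 Å, at the saddle point 1.62 Å. C2-H1 runs from 1.62 Å in the transition structure to 1.09 Å in the second minimum. On the alkene side, Rh1-C2 stands at 2.23 Å in the transition structure, and Rh1-C3 is 2.13 Å at the saddle. The drawn double bond ends as a single bond. At the transition state C3-C2 comes to 1.43 Å; it is 1.40 Å in the first minimum and 1.53 Å in the second minimum. The angles complete the picture: at the transition state the angle C3-Rh1-H1 comes to 77°, and at the saddle point the angle Rh1-H1-C2 comes to 87°. In the product, Rh1 holds the chain through C3 alone, C2 is a methyl group, and the phosphine and both carbonyls remain on the metal.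

OrbMol v2 aims to copy ωB97M-V/def2-TZVPD; a small network trained at that level on similar steps corrected the electronic energies. The energies come last. The measure is gas-phase electronic energy, from the starting minimum. This step has an activation barrier of 16.5 kcal/mol. One initial conformer underlies the barrier. The end lies 5.1 kcal/mol below the start. Zero-point energy is not part of the electronic energies, and a hydrogen moves in this step.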